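Notes to self on a blind forecast and how it stood against the calculation. The forecaster saw the two drawn reactants, the two drawn products, the bonds that change, the level and the medium. It saw no energy, no length and no bond order.

The reactants are `O[CH:4]=[CH2:9]` and `C[CH:1]([OH:5])[NH2:2]`, the products `[H]/[N:2]=[CH:1]\C` and `O[CH:4]([OH:5])[CH3:9]`. Reading the drawings: C9-H2 forms and C4-O5 forms, while H2-N2 breaks and O5-C1 breaks. C1-N2 rises to a double bond, and C4-C9 drops to a single bond. The hydroxyl group on C1 and the hydrogen H2 on N2 both leave one molecule for the other. The reacting atoms O5, C1, N2, H2, C9 and C4 make a ring of six at the saddle point.

Now the reasoning, kept brief. The forecaster reasoned that handing an oxygen from one carbon to another inside such a ring should be costly, since it thought the carbon-oxygen bond being given up is strong. It also argued that the new carbon-oxygen bond would have to form to a carbon still held in a partly intact double bond. The forecaster judged the hydrogen transfer to be the easier part. It expected some help on the imine side from the nitrogen lone pair. The forecaster thought that little charge stabilisation would be available in a neutral ring, and on that reasoning it guessed its barrier. On position, the forecaster assumed that the two sides would differ little in energy, so it expected a central transition state. For the oxygen exchange it expected both carbon-oxygen distances to be stretched to about the same degree, with the breaking O5-C1 guessed slightly shorter than the forming C4-O5.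

Next, the geometry at the saddle point. The calculation gives lengths of 1.40 Å for C9-H2 and 2.05 Å for C4-O5 and 1.29 Å for H2-N2 and 2.13 Å for O5-C1 at the transition state.

For how much of each bond is left, one definition is needed: by bond order is meant the Wiberg bond order in the IAO basis, by charge the IAO charge, at B3LYP-D3(BJ)/def2-SVP on the data set's geometries. The calculation gives C4-O5 with a bond order of 0.37 at the transition state and O5-C1 with a bond order of 0.28. The two bonds to hydrogen come out as C9-H2 with a bond order of 0.42 and H2-N2 with a bond order of 0.46. The two backbone bonds of the ring come out as C1-N2 with a bond order of 1.61 and C4-C9 with a bond order of 1.32. On how the oxygen exchange divides: O5-C1 stands at 69% of its change in bond order, and C4-O5 stands at 38% of its change in bond order. Across the set, the four forming and breaking bonds have made 50% of their change in bond order on average. The calculation also gives a synchronicity of 0.87 at the transition state. The oxygen in the exchange shows up as O5 with a charge of -0.74 e at the transition state.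

Now the energies, and the convention for them: barriers are counted from the separate reactants, each as the data set optimised it on its own; unless something else is named they are given in electronic energy, in the gas phase, at B3LYP-D3/TZVP. The energies are the RGD1 data set's own, at B3LYP-D3/TZVP; the set assigned the saddle point to this reaction with a trained classifier and reports no path followed from it at a DFT level; bond orders and charges are ours, at B3LYP-D3(BJ)/def2-SVP on the data set's geometries. For the forward direction the calculation gives a barrier of 47.6 kcal/mol in electronic energy at B3LYP-D3/TZVP in the gas phase (above the separate reactants, each as the data set optimised it on its own). Between the two sides it gives a reaction energy of -4.3 kcal/mol in electronic energy at B3LYP-D3/TZVP in the gas phase (between the molecules of the two sides, each as the data set optimised it on its own). For the way back it gives a reverse barrier of 51.9 kcal/mol in electronic energy at B3LYP-D3/TZVP in the gas phase (above the separate products, each as the data set optimised it on its own).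

Verdicts, item by item. On the height: the blind forecast of 42.0 kcal/mol for the barrier in electronic energy at B3LYP-D3/TZVP in the gas phase (above the separate reactants, each as the data set optimised it on its own) came out 5.6 kcal/mol too low. On where the saddle point sits: the blind forecast that the transition state would be central holds: the transition state is central. On the forming carbon-oxygen bond: the blind forecast of 2.00 Å for C4-O5 at the transition state came out 0.05 Å too short, which counts as a hit. On the breaking carbon-oxygen bond: the forecast of 1.95 Å for O5-C1 came out 0.18 Å too short. A second calculation, at the more reliable ωB97M-V/def2-TZVP//B3LYP-D3(BJ)/def2-SVP and with each molecule at its lowest located minimum, gives this step a forward barrier of 56.3 kcal/mol.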